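Bonds to sort out here, read off `C=[C:6]=[N+:8]([O-:7])[CH3:4]>>C=[C:6]=[N:8][O:7][CH3:4]`: C4-O7 forms and C4-N8 breaks. The bonds that change in this step: a carbon-oxygen bond forms and a carbon-nitrogen bond breaks; the members of its class, steps that start from one molecule, drawn from a public data set and recomputed here, share this pattern. For the class it counts which bonds change and which of them share an atom, nothing else in the molecule; no member has more than 10 non-hydrogen atoms. The reactant is an open chain with a branch, five non-hydrogen atoms in all. A methylene end is double-bonded to C6, and C6 in turn is double-bonded to N8, which puts two cumulated double bonds on C6. N8 is the branch point and bears three partners: C6, the methyl carbon C4 and O7. O7 is a terminal oxygen, held by a single bond to N8. The drawing puts formal charges on these two neighbours, plus on N8 and minus on O7. C4 carries three hydrogens, and its fourth bond goes to N8. O7 and C4 are both attached to N8 and are unbonded to each other in the reactant. The methyl group changes partner between two adjacent atoms, from N8 to O7. New in the product is the link between oxygen and methyl: O7 now bears N8 and C4, N8 bears C6 and O7, and every atom is formally neutral.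
The two barriers are taken from the minimum at the reactant end of the path; one level serves throughout, B3LYP-D3(BJ)/def2-SVP in the gas phase, for geometries and harmonic frequencies too; in this class one molecule passes through the saddle point. Vibrations keep half a quantum each even at absolute zero: the zero-point energy; its change on the way to the saddle point goes into the barrier. With zero-point energy the barrier of this step reads 62.6 kcal/mol, in electronic energy 64.9 kcal/mol: they differ by the correction, -2.3 kcal/mol. 137 steps counted for the class: a median correction of -2.1 kcal/mol, four in five between -2.7 kcal/mol and -0.9 kcal/mol; this step's correction lies inside that range. For a further step of the class: its electronic barrier less 2.1 kcal/mol, margin 1.2 kcal/mol: enough in at least four of five counted steps. Checked on this step itself: 62.8 kcal/mol from the rule, 62.6 kcal/mol from the calculation, a distance of 0.2 kcal/mol, inside the margin.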